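In `COC(OC)[CH2:4][CH2:3][S@:7](C)=[O:5]>>COC(OC)[CH:4]=[CH2:3].C[S:7][OH:5]`, H4-O5 forms. H4-C4 breaks, and C3-S7 breaks. The step drawn here, read from left to right, is a sulfoxide syn elimination. The reactant `COC([CH2:4][CH2:3][S@:7](C)=[O:5])OC` is an open-chain sulfoxide with no ring anywhere in it. Its sulfur S7 is drawn as a stereocentre and bears three groups: a methyl group, the oxygen O5 in a double bond, and the methylene carbon C3. C3 bears two hydrogens and links S7 to C4. C4 is a second methylene carbon: it bears H4, one further hydrogen and the acetal carbon. That acetal carbon carries two methoxy groups and one hydrogen, and none of its bonds changes in this step. The reacting atoms run as a chain in the drawing: O5 on S7, S7 on C3, C3 on C4, and H4 on C4. H4 is the atom handed from one end of this chain to the other, from carbon C4 to oxygen O5. One reactant gives two products, and C3-S7 is the sole link between the two fragments, so its loss separates them. C4-C3 rises to a double bond in the alkene `[CH2:3]=[CH:4]C(OC)OC`, where C3 is now a methylene end and C4 bears one hydrogen and the acetal carbon. The sulfur fragment leaves as methanesulfenic acid `C[S:7][OH:5]`, in which S7 keeps its methyl group and is singly bonded to O5, and O5 bears the former H4. Both barriers are electronic energies in the gas phase, counted from the reactant at its lowest located minimum, on geometries from B3LYP-D3(BJ)/def2-SVP. This step's barrier reads 32.8 kcal/mol at M06-2X/def2-TZVP and 34.5 kcal/mol at ωB97M-V/def2-TZVP, a move by +1.7 kcal/mol. Eight of ten of the 35 steps of its class computed alike show a move between +1.1 kcal/mol and +1.9 kcal/mol, with a median of +1.6 kcal/mol: this step lies inside that span. Add the class's median to a barrier at M06-2X/def2-TZVP: in eight of ten or more of these steps the sum lay within 0.5 kcal/mol of the barrier at ωB97M-V/def2-TZVP; on a next step of the class allow for as much. This step's own sum, 34.4 kcal/mol, misses its barrier at ωB97M-V/def2-TZVP by 0.1 kcal/mol: within the allowance; with nothing added the two barriers lie 1.7 kcal/mol apart; this step is itself among the 35 steps counted.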